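`C[C:9](C)([C:2](=[O:7])[O-:6])[C:3](c1c(F)c(F)c(F)c(F)c1F)=[O:1]`

Notes to self on this step. One bond has to break and none has to form: C2-C9 is the bond that goes. The reaction as drawn is `C[C:9](C)([C:2](=[O:7])[O-:6])[C:3](c1c(F)c(F)c(F)c(F)c1F)=[O:1]>>C[C:9](C)=[C:3](c1c(F)c(F)c(F)c(F)c1F)[O-:1].[C:2](=[O:7])=[O:6]`.

Reading the left side: C9 has four carbon neighbours, namely two methyl carbons, the carboxylate carbon C2 and the ketone carbon C3. C2 holds O7 and O6, and O6 carries the negative formal charge. C3 holds O1 and a phenyl ring with five fluorine atoms on it.

Reading the right side: C2 has gone off with O6 and O7 as neutral carbon dioxide. Everything else stays in one anion, with the negative formal charge now on O1. The methyl groups remain on C9 and the ring remains on C3, and each side of the equation carries one negative charge. C9 now has three neighbours: the two methyl carbons and C3.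

Comparing the two sides, C9-C3 rises to a double bond, C3-O1 drops to a single bond and O6-C2 rises to a double bond.

The step drawn here, read from left to right, is a loss of carbon dioxide from a beta-keto carboxylate.

The atoms to watch along the path are C2, C9, C3 and O1. For the path itself: here the level is B3LYP-D3(BJ)/ma-def2-SVP (with p functions on hydrogen) in a conductor-like polarizable continuum model of water, energies are told in electronic energy and a barrier is measured from the minimum at the reactant end of the path, save where something else is named; the geometries were optimised in that medium too. Bond orders are Wiberg bond orders in the IAO basis.

Start with the bond that breaks, C2-C9: at 1% of the stretch of the path in which the bonds change, the electronic energy at B3LYP-D3(BJ)/ma-def2-SVP (with p functions on hydrogen) in a conductor-like polarizable continuum model of water is 1.4 kcal/mol above the minimum at the reactant end of the path, with C2-C9 at 1.67 Å (bond order 0.78).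

Where along the stretch does C2-C9 pass the middle of its change? C2-C9 is half changed at 45% of the stretch of the path in which the bonds change.

And where does the transition state lie? 77% of that stretch lies before the transition state.

The bond to look at there is C2-C9 again: at 77% of the stretch of the path in which the bonds change, the electronic energy at B3LYP-D3(BJ)/ma-def2-SVP (with p functions on hydrogen) in a conductor-like polarizable continuum model of water is 14.4 kcal/mol above the minimum at the reactant end of the path, with C2-C9 at 2.48 Å (bond order 0.15). The calculation gives a reaction energy of 12.8 kcal/mol at B3LYP-D3(BJ)/ma-def2-SVP (with p functions on hydrogen) in a conductor-like polarizable continuum model of water, in electronic energy, between the minima at the two ends of the path.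

How high is the barrier to pulling C2 away from C9? The climb comes out as a barrier of 14.4 kcal/mol at B3LYP-D3(BJ)/ma-def2-SVP (with p functions on hydrogen) in a conductor-like polarizable continuum model of water, in electronic energy, above the minimum at the reactant end of the path. Beside it stands a barrier of 17.0 kcal/mol at ωB97M-V/def2-TZVP//B3LYP-D3(BJ)/ma-def2-SVP (with p functions on hydrogen) in a conductor-like polarizable continuum model of water, in electronic energy, above the minimum at the reactant end of the path.

How does the path run overall? The path runs in one stage.

And how far has C2-C9 come at the transition state? Early or late is judged here by the bond order: the breaking bond has come 83% of its way at the transition state (early under 40%, late over 60%), which makes it late; the place on the way, in per cent of the stretch, is a second measure.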